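Notes to self on `Cl[C:8]1=[CH:4][CH:2]=[CH:9]C1.O=C[C:3](Cl)=[CH2:7]>>O=C[C@@:3]1(Cl)[C@:8]2(Cl)C[C@@H:9]([CH:2]=[CH:4]2)[CH2:7]1`. Start with what sits on the reacting atoms. In the diene `Cl[C:8]1=[CH:4][CH:2]=[CH:9]C1`, C8 carries a chlorine and C9 carries only hydrogen, and both are joined to the ring methylene. In the dienophile `[CH2:7]=[C:3](Cl)C=O`, C3 carries a chlorine and the aldehyde group, while C7 is a plain methylene end. C8-C3 forms and C9-C7 forms. C8-C4, C2-C9 and C3-C7 each drop to a single bond. C4-C2 rises to a double bond. The reacting atoms make a ring of six at the transition state, which is endo, with the aldehyde's carbonyl group s-cis to the C3-C7 double bond.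

Before any numbers, the blind forecast. The forecaster reasoned that aldehyde and chlorine on C3 activate the dienophile. It expected the endo, s-cis arrangement to help as well. Against that, the forecaster argued that C8-C3 joins two chlorine-bearing carbons that would end up as adjacent quaternary centres. The forecaster judged this pairing of ends the electronically unnatural one (probably a mistake, since it is the "ortho" pairing that is usually favoured), and on that judgement it expected both effects to push the barrier above that of an unhindered pair. For the reaction energy, the forecaster expected the trade of two pi bonds for two sigma bonds to release a lot of energy, and it thought the packed substituents would take some of that back.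

Convention for what comes next: the level is ωB97M-V/def2-TZVP//B3LYP-D3(BJ)/def2-SVP in the gas phase and the energies are given in electronic energy, unless something else is named; a barrier is counted from the separated molecules. With that zero the calculation gives a barrier of 10.8 kcal/mol in electronic energy above the separated molecules at ωB97M-V/def2-TZVP//B3LYP-D3(BJ)/def2-SVP in the gas phase. The blind forecast of 20.0 kcal/mol for the barrier in electronic energy above the separated molecules at ωB97M-V/def2-TZVP//B3LYP-D3(BJ)/def2-SVP in the gas phase was 9.2 kcal/mol too high. The product side comes out with a reaction energy of -30.7 kcal/mol in electronic energy between the separate, relaxed molecules of the two sides at ωB97M-V/def2-TZVP//B3LYP-D3(BJ)/def2-SVP in the gas phase. On the energy of the adduct: the blind forecast of -31.0 kcal/mol for the reaction energy in electronic energy between the separate, relaxed molecules of the two sides at ωB97M-V/def2-TZVP//B3LYP-D3(BJ)/def2-SVP in the gas phase was 0.3 kcal/mol too low, which counts as a hit.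

Now the starting point of the count. The same saddle point has a barrier of 16.4 kcal/mol in electronic energy above the complex of the two partners at ωB97M-V/def2-TZVP//B3LYP-D3(BJ)/def2-SVP in the gas phase. At the geometry's own level, counted from the complex of the two partners the barrier in electronic energy at B3LYP-D3(BJ)/def2-SVP in the gas phase is 8.4 kcal/mol higher than counted from the separated molecules. The depth of the complex is no sharp number here: in a double-zeta basis close partners borrow each other's basis functions, and that lowers both the complex and the transition state by a few kcal/mol against the separated molecules.

Then the level of theory, geometries untouched: with the saddle point and the minima on both sides kept as optimised at B3LYP-D3(BJ)/def2-SVP, the barrier in electronic energy above the separated molecules in the gas phase comes to 3.0 kcal/mol at B3LYP-D3(BJ)/def2-SVP, 3.4 kcal/mol at B3LYP-D3(BJ)/6-31G(d), 7.1 kcal/mol at B3LYP-D3(BJ)/def2-TZVP, 7.0 kcal/mol at M06-2X/6-311+G(d,p) and 10.8 kcal/mol at ωB97M-V/def2-TZVP. Shifts against the geometry's own level, one by one. For the other small basis, in electronic energy in the gas phase, the change from B3LYP-D3(BJ)/def2-SVP to B3LYP-D3(BJ)/6-31G(d)//B3LYP-D3(BJ)/def2-SVP moves the barrier, counted from the separated molecules, by 0.5 kcal/mol, which counts as about the same. For the triple-zeta basis with the same functional, in electronic energy in the gas phase, the change from B3LYP-D3(BJ)/def2-SVP to B3LYP-D3(BJ)/def2-TZVP//B3LYP-D3(BJ)/def2-SVP raises the barrier, counted from the separated molecules, by 4.1 kcal/mol. Changing the functional as well, in electronic energy in the gas phase, the change from B3LYP-D3(BJ)/def2-SVP to M06-2X/6-311+G(d,p)//B3LYP-D3(BJ)/def2-SVP raises the barrier, counted from the separated molecules, by 4.1 kcal/mol.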